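Which bonds have to be made, and which broken, in `Fc1ccc([C:2]#[N+:3][O-:8])cc1.Cl[C:5]#[CH:6]>>Fc1ccc(-[c:2]2[n:3][o:8][cH:6][c:5]2Cl)cc1`? The drawing asks for two new bonds, C2-C5 and O8-C6. C2-N3 and C5-C6, each a triple bond on the left, end up inside the ring on the right. N3 and O8 are bonded on both sides of the arrow. The product ring holds five atoms: C2, N3, O8, C6 and C5. Chlorine stays on C5, the fluorophenyl group stays on C2, and C6 keeps its hydrogen.

As drawn, from left to right, this step is a 1,3-dipolar cycloaddition of a nitrile oxide to an alkyne.

What has to be known about the path between the two sides? At the saddle point the reacting atoms form a ring of five atoms. That saddle point and the minima on both sides were optimised at B3LYP-D3(BJ)/def2-SVP. A sceptic stops here, since a barrier is always a barrier at some level. How high is this one at the geometry's own level? What becomes of that number when the same structures are taken to other levels? Unless something else is named, barriers are counted from the separated molecules and given in electronic energy, in the gas phase, at B3LYP-D3(BJ)/def2-SVP.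

Start with the differences. The first level to try departs from the geometry's own in the basis set alone. From B3LYP-D3(BJ)/def2-SVP to B3LYP-D3(BJ)/def2-TZVP//B3LYP-D3(BJ)/def2-SVP the barrier, counted from the separated molecules, rises by 2.7 kcal/mol; both barriers are in electronic energy in the gas phase. The next level keeps that new basis set and brings in another functional. From B3LYP-D3(BJ)/def2-SVP to ωB97M-V/def2-TZVP//B3LYP-D3(BJ)/def2-SVP the barrier, counted from the separated molecules, rises by 4.2 kcal/mol; both barriers are in electronic energy in the gas phase. The last level carries another functional and another basis set again. From B3LYP-D3(BJ)/def2-SVP to ωB97X-D/6-311+G(d,p)//B3LYP-D3(BJ)/def2-SVP the barrier, counted from the separated molecules, rises by 5.0 kcal/mol; both barriers are in electronic energy in the gas phase.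

Differences leave one thing open: where does each barrier actually stand? The geometry's own level comes first, and there the step has a barrier that comes to 11.8 kcal/mol in electronic energy above the separated molecules at B3LYP-D3(BJ)/def2-SVP in the gas phase. With the basis set changed, the same structures carry a barrier that comes to 14.5 kcal/mol in electronic energy above the separated molecules at B3LYP-D3(BJ)/def2-TZVP//B3LYP-D3(BJ)/def2-SVP in the gas phase. The next single point assigns the step a barrier that comes to 16.0 kcal/mol in electronic energy above the separated molecules at ωB97M-V/def2-TZVP//B3LYP-D3(BJ)/def2-SVP in the gas phase. The last of the series gives it a barrier that comes to 16.8 kcal/mol in electronic energy above the separated molecules at ωB97X-D/6-311+G(d,p)//B3LYP-D3(BJ)/def2-SVP in the gas phase.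

What of the two ends of the step, the separated reactants on one side and the product on the other? What lies between them at each level? The geometry's own level yields a reaction energy that comes to -83.2 kcal/mol in electronic energy between the separate, relaxed molecules of the two sides at B3LYP-D3(BJ)/def2-SVP in the gas phase. The single point with the changed basis set brings a reaction energy that comes to -77.1 kcal/mol in electronic energy between the separate, relaxed molecules of the two sides at B3LYP-D3(BJ)/def2-TZVP//B3LYP-D3(BJ)/def2-SVP in the gas phase. Next in the series stands a reaction energy that comes to -86.3 kcal/mol in electronic energy between the separate, relaxed molecules of the two sides at ωB97M-V/def2-TZVP//B3LYP-D3(BJ)/def2-SVP in the gas phase. The series closes with a reaction energy that comes to -84.4 kcal/mol in electronic energy between the separate, relaxed molecules of the two sides at ωB97X-D/6-311+G(d,p)//B3LYP-D3(BJ)/def2-SVP in the gas phase.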